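Study note on one step. The forecaster could see the structures and which bonds change. What it could not see was any number from the calculation. The reaction as drawn: `c1cccc(c1-c1ccc2c(c1)CC[C@@H]2n1c2c(cc[n:9](c2=O)[CH2:1])nc1CC)-c1nnn[nH]1.[CH:8](C#N)=[CH2:5]>>N#C[CH:8][CH2:5][CH2:1][n:9]1ccc2nc(CC)n([C@@H]3c4c(CC3)cc(-c3ccccc3-c3[nH]nnn3)cc4)c2c1=O`. In kind, the step is an addition of a carbon radical to an alkene bearing an acceptor group.

Reading the drawing: the substrate carries a methylene radical, C1, on the ring nitrogen N9. The acrylonitrile has a terminal carbon, C5, double-bonded to C8, and C8 bears the cyano group. C1-C5 forms, C5-C8 becomes a single bond, and in the product the radical centre is C8.

Now the forecaster's reasoning. The forecaster reasoned that N9 would stabilise the radical at C1 only modestly, since its lone pair would also be shared with the ring carbonyl. It thought the radical would keep a nucleophilic character from that nitrogen, and it expected this to suit an alkene made electron-poor by the cyano group. The forecaster expected that polar match to lower the barrier. It assumed that little translational entropy penalty would apply, and it reasoned that tightening the floppy pair of partners at the transition state should still add some free energy.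

For the geometry, the forecaster expected a clearly exothermic step, since the new radical at C8 would be stabilised by conjugation with the cyano group. From this it inferred an early transition state, with the forming C1-C5 bond expected to remain long. The forecaster thought the stabilised radical should push the transition state slightly later than a very reactive alkyl radical would, and it judged that the activated alkene would offset this.

Now the calculation, with one convention for these notes: energies are gas-phase free energy (1 atm, 298 K, Grimme's treatment of low modes), counted from the complex of both partners. Geometries and energies were computed with OrbMol v2, which is a neural network potential.

The height comes first: the calculation gives this step a 7.7 kcal/mol barrier. The blind forecast of 8.5 kcal/mol for the barrier proved 0.8 kcal/mol too high. For the overall energy of the step, the calculation shows a -23.0 kcal/mol reaction energy between the two end minima. The barrier starts from one conformer and arrangement of the partners, and a lower one may exist.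

Then the bonds, picture by picture. The reactant side has C5-C8 of length 1.33 Å at the start of the path, along with N9-C1 of length 1.37 Å in the path's first minimum. The product side has a C1-C5 length of 1.53 Å at the product end of the path, C5-C8 at 1.49 Å in the path's last minimum and N9-C1 at 1.46 Å at the product end of the path. The saddle point has C5-C8 measuring 1.36 Å at the saddle, along with N9-C1 at 1.38 Å in the transition structure. The new bond in that same picture stands at C1-C5 at 2.27 Å at the transition state. The guess of 2.30 Å for C1-C5 was 0.03 Å too long. The potential was fitted to ωB97M-V/def2-TZVPD.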